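`C[B:3](C)[CH2:4]/[CH:7]=[CH:1]\c1cccc(C#N)c1`

B3-C1 forms and B3-C4 breaks in this reaction: `C[B:3](C)[CH2:4]/[CH:7]=[CH:1]\c1cccc(C#N)c1>>C[B:3](C)[C@@H:1](c1cccc(C#N)c1)[CH:7]=[CH2:4]`.

As drawn, from left to right, this step is a 1,3-borotropic shift of an allylboron compound.

What is the reactant? Boron B3 carries two methyl groups and the methylene carbon C4. C4 is bonded to C7, and C7 is joined to C1 by a double bond. C1 carries one hydrogen and a phenyl ring, and that ring has a cyano group meta to the carbon attached to C1. As drawn, the double bond is cis, with C4 and the ring on the same side. Boron therefore stands at one end of the three-carbon chain C4, C7, C1, and the ring stands at the other end.

What is the product? B3 keeps its two methyl groups, and its third bond now goes to C1. C1 carries four different groups: B3, one hydrogen, the ring and C7. It is drawn as a stereocentre with one configuration. C7 is joined by a double bond to C4, which is now a terminal methylene group. Boron has three bonds on both sides of the reaction, and neither structure has a formal charge.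

Which bonds change, and how? B3-C1 forms. B3-C4 breaks. C4-C7 rises to a double bond. C7-C1 drops to a single bond. One bond forms, one breaks, and two change their order, all in the same step.

What does each reacting atom bear? B3 bears the two methyl groups. C4 bears two hydrogens and no other substituent, on both sides of the reaction. C7 bears one hydrogen and stands between C4 and C1. C1 bears the substituted phenyl ring, so the ring sits directly on the atom that receives boron. The cyano group sits on that ring and is separated from C1 by ring carbons. The methyl groups, the ring and the cyano group appear unchanged in the product.

At B3LYP-D3(BJ)/def2-SVP in the gas phase: electronic energies, counted from the minimum at the reactant end of the path; a bond's progress is the share made of its change in Wiberg bond order between the path's two ends.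

15.9 kcal/mol is the barrier, +4.4 kcal/mol the reaction energy.

The saddle point has B3-C1 at 1.86 Å (bond order 0.55) and B3-C4 at 1.85 Å (bond order 0.55).

There the two forming and breaking bonds have come 51% of their way on the mean; in its class, 52 steps computed alike, the median is 54% and eight of ten lie between 51% and 58%: this step lies at the lower edge of that span, within a point of its end.

Halved at the median of their reaction energies, +5.4 kcal/mol, these steps show a median of 53% at the saddle points of the less uphill half and of 54% in the other half: within a point of each other: in this class the two halves do not part; this step is of the less uphill half.

Beside two other classes computed alike, from the most downhill on, each with its median reaction energy and the median of how far the bonds have come at its saddle points: a diimide reduction of an alkene, 229 steps: -71.4 kcal/mol, 21%; a Diels-Alder reaction of a 2-pyrone with an alkene, 32 steps: -13.6 kcal/mol, 40%; this step's class, 52 steps: +5.4 kcal/mol, 54%.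

On a next step of this step's class allow for 4 points to either side of the class's median: eight of ten or more of its steps lie within that. At the more reliable ωB97M-V/def2-TZVP the median reaction energy for the Diels-Alder reaction of a 2-pyrone with an alkene would be about -21 kcal/mol in place of -13.6 kcal/mol.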